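`C[c:4]1[n:7][n:3][n:6](-c2ccccc2-c2ccc(Cl)cc2)[n:5]1`

Student: People quote several numbers for the barrier of one saddle point, so which one is the barrier of this step?

Tutor: The bonds to look at are C4-N7 and N6-N3, the two that break in `C[c:4]1[n:7][n:3][n:6](-c2ccccc2-c2ccc(Cl)cc2)[n:5]1>>C[C:4]#[N+:5][N-:6]c1ccccc1-c1ccc(Cl)cc1.[N:7]#[N:3]`. Walk round the five-membered ring as drawn: C4 carries the methyl group, N6 carries the aryl group with the chlorophenyl ring on it, and N5 lies between them. N3 and N7 leave the ring as dinitrogen, drawn with a triple bond between them. The remaining fragment is an open chain from C4 through N5 to N6, with a triple bond drawn at C4-N5, a positive formal charge on N5 and a negative one on N6. The step drawn here, read from left to right, is a loss of dinitrogen from a 2-substituted tetrazole to a nitrile imine.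

A few questions are open. How high is the saddle point above the tetrazole? How does that number move as we go from bare electronic energy to the thermal quantities? From which point is it counted? Where does the step end?

Let me fix the convention before any number: what follows is electronic energy at ωB97M-V/def2-TZVP on geometries from B3LYP-D3(BJ)/def2-SVP in the gas phase, with each barrier counted from the reactant at its lowest located minimum, wherever nothing else is named. On that footing the tetrazole faces a barrier that comes to 45.3 kcal/mol in electronic energy above the reactant at its lowest located minimum at ωB97M-V/def2-TZVP//B3LYP-D3(BJ)/def2-SVP in the gas phase. Vibrations have no part in that number yet.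

Zero-point energy is the vibrational energy that a molecule keeps even at absolute zero. Taking it in, the tetrazole faces a barrier that comes to 41.7 kcal/mol in electronic energy with zero-point energy above the reactant at its lowest located minimum at ωB97M-V/def2-TZVP//B3LYP-D3(BJ)/def2-SVP in the gas phase. Seen as a shift, going from electronic energy to electronic energy with zero-point energy at B3LYP-D3(BJ)/def2-SVP in the gas phase lowers the barrier, counted from the reactant at its lowest located minimum, by 3.6 kcal/mol.

Enthalpy is the next kind, so we ask the same question again. The calculation arrives at a barrier that comes to 42.4 kcal/mol in enthalpy above the reactant at its lowest located minimum at ωB97M-V/def2-TZVP//B3LYP-D3(BJ)/def2-SVP in the gas phase.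

Free energy comes next, and its first form is the harmonic one. Here the step has a barrier that comes to 40.8 kcal/mol in free energy (harmonic, 1 atm) above the reactant at its lowest located minimum at ωB97M-V/def2-TZVP//B3LYP-D3(BJ)/def2-SVP in the gas phase. Low modes can also be treated after Grimme, and that is a separate choice to keep apart. This treatment yields a barrier that comes to 41.1 kcal/mol in free energy (low modes after Grimme, 1 atm) above the reactant at its lowest located minimum at ωB97M-V/def2-TZVP//B3LYP-D3(BJ)/def2-SVP in the gas phase.

Then comes the standard state. The harmonic treatment now yields a barrier that comes to 40.8 kcal/mol in free energy (harmonic, 1 M) above the reactant at its lowest located minimum at ωB97M-V/def2-TZVP//B3LYP-D3(BJ)/def2-SVP in the gas phase. The Grimme treatment yields a barrier that comes to 41.1 kcal/mol in free energy (low modes after Grimme, 1 M) above the reactant at its lowest located minimum at ωB97M-V/def2-TZVP//B3LYP-D3(BJ)/def2-SVP in the gas phase.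

Now the starting point of the count. This step has one reactant and no partner, so no complex of two molecules enters the question. Each number so far starts at the reactant at its lowest located minimum. The minimum at the reactant end of the path is a starting point of its own. Counted that way, the tetrazole faces a barrier that comes to 45.3 kcal/mol in electronic energy above the minimum at the reactant end of the path at ωB97M-V/def2-TZVP//B3LYP-D3(BJ)/def2-SVP in the gas phase.

Where does the step lead? The products are `CC#[N+][N-]c1ccccc1-c1ccc(Cl)cc1` and `N#N`. The step ends with a reaction energy that comes to 18.1 kcal/mol in electronic energy between the minima at the two ends of the path at ωB97M-V/def2-TZVP//B3LYP-D3(BJ)/def2-SVP in the gas phase. The same path shows a reaction energy that comes to 15.4 kcal/mol in electronic energy between the minima at the two ends of the path at B3LYP-D3(BJ)/def2-SVP in the gas phase.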